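`COC(=O)[N-:5][N+:6](C)=[CH2:1].COC(=O)OC[C:8]#[CH:4]>>COC(=O)OC[C:8]1=[CH:4][N:5](C(=O)OC)[N:6](C)[CH2:1]1`

`COC(=O)[N-:5][N+:6](C)=[CH2:1].c1cc(C[C:8]#[CH:4])co1>>COC(=O)[N:5]1[N:6](C)[CH2:1][C:8](Cc2ccoc2)=[CH:4]1`

The pair shown is made of two reactions of a single class: each time, from left to right as drawn, a 1,3-dipolar cycloaddition of an azomethine imine to an alkyne.

The single change between the two structures is one group on the alkyne: the methoxycarbonyloxy member carries a methoxycarbonyloxy group where the 3-furyl member carries a 3-furyl group. On the left-hand side of each reaction stand two molecules. One is the same azomethine imine in both: C1 is a methylene end double-bonded to N6, N6 bears a methyl group and the formal positive charge, and N5, bonded to N6, bears a methoxycarbonyl group and the formal negative charge. The other is a terminal alkyne, with a hydrogen on C4 and a methylene carbon on C8. On the right-hand side of each reaction stands one neutral molecule, built around a five-membered ring with two nitrogens side by side. The right-hand side has two bonds that the left-hand side has not: C1-C8 and N5-C4. C1-N6 drops to a single bond. C8-C4, a triple bond on the left-hand side, is a double bond on the right-hand side. The formal charges on N5 and N6 are gone. The changed group stands on the methylene carbon, one atom off C8, on both sides of the arrow. On the right-hand side, that methylene carbon is a substituent on the ring at C8. In the methoxycarbonyloxy member an oxygen of the group is bonded to it, in the 3-furyl member a carbon of the furan ring.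

At neither level is a structure relaxed again: reactants and products stand as optimised at B3LYP-D3(BJ)/def2-SVP; either member's reaction energy is a difference between the separate, relaxed molecules of the two sides: right-hand side less left-hand side; lower means further towards the negative; at 1.0 kcal/mol or less apart, two reaction energies are too close to call; what is compared throughout is the electronic reaction energy in the gas phase.

Taken at B3LYP/def2-SVP, the reaction energy is -65.3 kcal/mol in the methoxycarbonyloxy member's case and -62.4 kcal/mol in the 3-furyl member's, so that the methoxycarbonyloxy member lies 2.9 kcal/mol lower.

The methoxycarbonyloxy member's reaction energy at B3LYP-D3(BJ)/def2-SVP amounts to -72.5 kcal/mol, the 3-furyl member's to -70.0 kcal/mol, so that the methoxycarbonyloxy member lies 2.5 kcal/mol lower.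

Subtracting the methoxycarbonyloxy member's reaction energy from the 3-furyl member's gives the energy of a formal exchange: the 3-furyl member's reaction forwards, the methoxycarbonyloxy member's backwards.

From B3LYP/def2-SVP to B3LYP-D3(BJ)/def2-SVP, -7.2 kcal/mol is the shift of the methoxycarbonyloxy member's reaction energy and -7.6 kcal/mol that of the 3-furyl member's; with its sign, the difference is +2.9 kcal/mol before and +2.5 kcal/mol after the change, 0.4 kcal/mol apart.

Within the class (263 counted pairs from 257 reactions), the median sizes are 7.6 kcal/mol for the shift of a reaction energy and 0.6 kcal/mol for the change of a difference; in eight pairs out of ten the change stays at 0.9 kcal/mol or less; ranking is possible at B3LYP/def2-SVP for 214 pairs: at B3LYP-D3(BJ)/def2-SVP the ranking comes out the same in 193, opposite in none, too close to call in 21; this pair is one of the pairs counted for the class.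

If a further pair from the class is to be judged, the difference at B3LYP/def2-SVP serves as the estimate at B3LYP-D3(BJ)/def2-SVP, to within 0.9 kcal/mol eight times out of ten; of the 214 ranked pairs the ranking survives in 193; one reaction energy alone shifts by 7.6 kcal/mol in the median, at least double the 0.6 kcal/mol of a difference; what is measured is the change of level, not the error of either level.

The rule, applied to this pair, misses by 0.4 kcal/mol, within the 0.9 kcal/mol allowed; and the methoxycarbonyloxy member keeps the lower reaction energy from B3LYP/def2-SVP to B3LYP-D3(BJ)/def2-SVP.

How often such an estimate holds was counted on some computed cases of the class; for further cases it may hold less often.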